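In `CO[C:1]1=[N:6][C@H:4](COC(C)=O)[CH2:9]1` a methoxy group sits on C1, the ring carbon that carries the double bond to N6. C4, the other neighbour of N6, bears one hydrogen and a side chain, a methylene group that holds an acetate ester through oxygen. The ring methylene C9 links C4 back to C1. The drawn ring has four members.

What becomes of these atoms? The step in question is `CO[C:1]1=[N:6][C@H:4](COC(C)=O)[CH2:9]1>>CO[C:1](/[N:6]=[CH:4]/COC(C)=O)=[CH2:9]`. Reading the two sides against each other, C9-C4 breaks. C9-C1 rises to a double bond, and C9 is now a methylene end on C1. N6-C4 rises to a double bond, and C1-N6 drops to a single bond. The methoxy group stays on C1 and the side chain stays on C4. As drawn, from left to right, this step is a four-electron ring opening of a 1-azetine.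

How high is the saddle point of this step, and what reaction energy lies between the two sides? And how far do those numbers differ from level to level? The saddle point and the minima on both sides were optimised at B3LYP-D3(BJ)/def2-SVP in the gas phase, and every further level here is a single point on those structures. What follows is electronic energy at B3LYP-D3(BJ)/def2-SVP in the gas phase wherever nothing else is named, with each barrier counted from the reactant at its lowest located minimum. The calculation finds a 35.7 kcal/mol barrier in electronic energy above the reactant at its lowest located minimum at B3LYP-D3(BJ)/def2-SVP in the gas phase. With it comes a reaction energy in electronic energy between the separate, relaxed molecules of the two sides at B3LYP-D3(BJ)/def2-SVP in the gas phase that comes to 1.0 kcal/mol.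

What does the dispersion term do to this barrier? At B3LYP-D3(BJ)/def2-SVP, in electronic energy, the D3(BJ) dispersion term moves the barrier, counted from the reactant at its lowest located minimum, by 0.1 kcal/mol, which counts as about the same. Computed with that term left out, the step has a 35.8 kcal/mol barrier in electronic energy above the reactant at its lowest located minimum at B3LYP/def2-SVP//B3LYP-D3(BJ)/def2-SVP in the gas phase. Its companion is a reaction energy in electronic energy between the separate, relaxed molecules of the two sides at B3LYP/def2-SVP//B3LYP-D3(BJ)/def2-SVP in the gas phase that comes to 1.2 kcal/mol.

What happens when the basis set is changed, as in B3LYP/6-31G(d)? This single point yields a 36.7 kcal/mol barrier in electronic energy above the reactant at its lowest located minimum at B3LYP/6-31G(d)//B3LYP-D3(BJ)/def2-SVP in the gas phase. The two sides come out with a reaction energy in electronic energy between the separate, relaxed molecules of the two sides at B3LYP/6-31G(d)//B3LYP-D3(BJ)/def2-SVP in the gas phase that comes to 3.1 kcal/mol. Going from B3LYP-D3(BJ)/def2-SVP to B3LYP/6-31G(d)//B3LYP-D3(BJ)/def2-SVP, in electronic energy in the gas phase, moves the barrier, counted from the reactant at its lowest located minimum, by 1.0 kcal/mol, which counts as about the same.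

Which numbers belong to another functional on the basis set of the geometry, PBE0-D3(BJ)/def2-SVP? The saddle point now stands at a 39.2 kcal/mol barrier in electronic energy above the reactant at its lowest located minimum at PBE0-D3(BJ)/def2-SVP//B3LYP-D3(BJ)/def2-SVP in the gas phase. The two sides come with a reaction energy in electronic energy between the separate, relaxed molecules of the two sides at PBE0-D3(BJ)/def2-SVP//B3LYP-D3(BJ)/def2-SVP in the gas phase that comes to 6.6 kcal/mol. Going from B3LYP-D3(BJ)/def2-SVP to PBE0-D3(BJ)/def2-SVP//B3LYP-D3(BJ)/def2-SVP, in electronic energy in the gas phase, raises the barrier, counted from the reactant at its lowest located minimum, by 3.5 kcal/mol.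

Two levels remain, and the next question is what ωB97M-V/def2-TZVP gives. Its single point has a 39.3 kcal/mol barrier in electronic energy above the reactant at its lowest located minimum at ωB97M-V/def2-TZVP//B3LYP-D3(BJ)/def2-SVP in the gas phase. Next to that stands a reaction energy in electronic energy between the separate, relaxed molecules of the two sides at ωB97M-V/def2-TZVP//B3LYP-D3(BJ)/def2-SVP in the gas phase that comes to 5.8 kcal/mol. Going from B3LYP-D3(BJ)/def2-SVP to ωB97M-V/def2-TZVP//B3LYP-D3(BJ)/def2-SVP, in electronic energy in the gas phase, raises the barrier, counted from the reactant at its lowest located minimum, by 3.6 kcal/mol.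

And ωB97X-D/def2-TZVP, the last one? Its single point has a 40.3 kcal/mol barrier in electronic energy above the reactant at its lowest located minimum at ωB97X-D/def2-TZVP//B3LYP-D3(BJ)/def2-SVP in the gas phase. Next to that stands a reaction energy in electronic energy between the separate, relaxed molecules of the two sides at ωB97X-D/def2-TZVP//B3LYP-D3(BJ)/def2-SVP in the gas phase that comes to 6.7 kcal/mol. Going from B3LYP-D3(BJ)/def2-SVP to ωB97X-D/def2-TZVP//B3LYP-D3(BJ)/def2-SVP, in electronic energy in the gas phase, raises the barrier, counted from the reactant at its lowest located minimum, by 4.6 kcal/mol.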